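Start with the two molecules and read off what sits on each reacting atom. Here is the reaction as drawn, with the reacting atoms labelled: `CC(C)(C)[N+:6](=[CH2:7])[O-:1].CC(=O)O[CH:8]=[CH2:9]>>CC(=O)O[C@H:8]1[O:1][N:6](C(C)(C)C)[CH2:7][CH2:9]1`.

In the left-hand molecule the reacting atoms run in a chain: C7, N6, O1. C7 is a methylene end, carrying two hydrogens. N6 carries the formal positive charge and a tert-butyl group. O1 carries the formal negative charge and has N6 as its one neighbour. Now turn to the second molecule. C9 is again a methylene end. C8 carries one hydrogen and the acetoxy group, joined through its ester oxygen, and C8 is double-bonded to C9.

As drawn, from left to right, this step is a 1,3-dipolar cycloaddition of a nitrone to an alkene.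

Now compare the two sides of the arrow, and you can read off the changes for yourself. Two bonds form: C7-C9 and O1-C8. C7-N6 drops to a single bond. C9-C8 drops to a single bond as well. The formal charges on N6 and O1 are gone on the right. The tert-butyl group stays on N6, and the acetoxy group stays on C8. The product holds a ring of five atoms. Walk round it and you meet an oxygen, a nitrogen, two methylene carbons and the carbon with the acetoxy group. The transition state followed here is the exo one.

The path has a single stage. Two conventions now. What follows is electronic energy at B3LYP-D3(BJ)/def2-SVP in the gas phase, with each barrier counted from the complex of the two partners, wherever nothing else is named. The bond orders are of Wiberg's kind, in the IAO basis.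

Keep your eye on C7-C9 and O1-C8: once 1% of the stretch of the path in which the bonds change lies behind, the electronic energy at B3LYP-D3(BJ)/def2-SVP in the gas phase has come to 6.4 kcal/mol above the complex of the two partners; C7-C9 measures 2.81 Å (bond order 0.05), O1-C8 measures 2.56 Å (0.06).

Where does the transition state lie? The transition state is reached at 47% of the stretch of the path in which the bonds change. How high is that point? The calculation puts the climb at a 16.1 kcal/mol barrier at B3LYP-D3(BJ)/def2-SVP in the gas phase, in electronic energy, above the complex of the two partners. Right beside it stands an 18.1 kcal/mol barrier at ωB97M-V/def2-TZVP//B3LYP-D3(BJ)/def2-SVP in the gas phase, in electronic energy, above the complex of the two partners. Is it early or late? Early or late is judged here by the bond orders: on average the two forming bonds have come 37% of their way at the transition state (early under 40%, late over 60%), which makes it early; the place on the way, in per cent of the stretch, is a second measure.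

Look again at C7-C9 and O1-C8: once 50% of the stretch of the path in which the bonds change lies behind, the electronic energy at B3LYP-D3(BJ)/def2-SVP in the gas phase has come to 16.0 kcal/mol above the complex of the two partners; C7-C9 measures 2.06 Å (bond order 0.49), O1-C8 measures 2.12 Å (0.36).

From the point at 50% of that stretch the energy has 39.7 kcal/mol yet to fall to the minimum at the product end of the path. For the whole step, the calculation gives a -23.7 kcal/mol reaction energy at B3LYP-D3(BJ)/def2-SVP in the gas phase, in electronic energy, between the minima at the two ends of the path.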